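`c1coc([N+:8]#[C-:11])c1.CS[c:1]1[n:7][n:4][c:2](SC)[n:5][n:9]1`

Let me read the drawing. One partner has a terminal carbon, C11, with a formal negative charge. C11 is triple-bonded to N8, which is formally positive. N8 carries a furan ring, joined through the ring carbon next to the oxygen. The other partner is a six-membered ring of four nitrogens and two carbons. C1 and C2 stand opposite each other in that ring, and each bears a methylthio group. C1 has N7 and N9 as neighbours. C2 has N4 and N5. N7 is joined to N4, and N9 to N5.

I write the step out: `c1coc([N+:8]#[C-:11])c1.CS[c:1]1[n:7][n:4][c:2](SC)[n:5][n:9]1>>CS[C@@:1]12[C:11](=[N:8]c3ccco3)[C@@:2](SC)([N:4]=[N:7]1)[N:5]=[N:9]2`

As drawn, from left to right, this step is a [4+1] cycloaddition of an isocyanide to a 1,2,4,5-tetrazine.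

Now I go through the bonds. Two bonds form, C11-C1 and C11-C2, so C11 ends up as a bridge between C1 and C2. I find no bond that breaks. All four ring nitrogens stay in the molecule. C11-N8 is drawn triple on the left and double on the right. On the right, N4-N7 and N9-N5 are each drawn as double bonds. C1-N7, C1-N9, C2-N4 and N5-C2 each drop to a single bond. That settles the bookkeeping. The methylthio groups stay on C1 and C2, and the furan ring stays on N8.

Before I follow the path, I fix my terms. For all that comes, here the level is B3LYP-D3(BJ)/def2-SVP in the gas phase, energies are told in electronic energy and a barrier is measured from the complex of the two partners, save where something else is named. Also, by bond order is meant the Wiberg bond order in the IAO basis.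

I start with C11 and its distances to C1 and C2. Once 24% of the stretch of the path in which the bonds change lies behind, the electronic energy at B3LYP-D3(BJ)/def2-SVP in the gas phase has come to 18.5 kcal/mol above the complex of the two partners; C11-C1 measures 2.34 Å (bond order 0.12), C11-C2 measures 2.37 Å (0.11).

Where does the transition state lie? The transition state lies at 48% of the stretch of the path in which the bonds change.

How far have the bond changes come there? Judged by how far the bond changes have come at the transition state, 45% on average (under 40% early, over 60% late), the transition state is central; the per cent of the stretch says where it lies on the way, which is another measure.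

How high is this point? The calculation finds a barrier that comes to 25.6 kcal/mol above the complex of the two partners, in electronic energy at B3LYP-D3(BJ)/def2-SVP in the gas phase. Beside it stands a barrier that comes to 26.8 kcal/mol above the complex of the two partners, in electronic energy at ωB97M-V/def2-TZVP//B3LYP-D3(BJ)/def2-SVP in the gas phase.

I note the shape of the whole profile. The path has a single stage.

Then I return to C11, C1 and C2 once more. Once 98% of the stretch of the path in which the bonds change lies behind, the electronic energy at B3LYP-D3(BJ)/def2-SVP in the gas phase has come to 12.3 kcal/mol above the complex of the two partners; C11-C1 measures 1.60 Å (bond order 0.82), C11-C2 measures 1.64 Å (0.79).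

At 98% of that stretch the path is not yet at its end: the energy there lies 4.8 kcal/mol above the minimum at the product end of the path. The whole step carries a reaction energy that comes to 7.5 kcal/mol between the minima at the two ends of the path, in electronic energy at B3LYP-D3(BJ)/def2-SVP in the gas phase.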